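Exam question: follow the step `CC(C)(C)C[C:1]#[CH:2].C[BH:7]C>>CC(C)(C)C[C:1](=[CH2:2])[B:7](C)C` from the reactant end of its path towards the product end, and state which bonds change, how high the barrier is and in what sequence the bonds change.

Answer. At the reactant end stand two separate molecules. On one side is the alkyne `CC(C)(C)C[C:1]#[CH:2]`, in which C1 and C2 share a triple bond; C2 carries one hydrogen of its own, and C1 carries a methylene group that leads on to a tert-butyl group. On the other side is the borane `C[BH:7]C`, in which the boron atom B7 bears two methyl groups and the hydrogen H7. The drawn product is `CC(C)(C)C[C:1](=[CH2:2])[B:7](C)C`. There B7 is bonded to C1, the former H7 is bonded to C2, and C1 and C2 share a double bond. C1 therefore holds both the methylene group and the boron atom, while C2 is a terminal carbon with two hydrogens. Read from the drawing, two bonds form, C1-B7 and C2-H7, and one breaks, B7-H7. The two methyl groups stay on B7, and the tert-butyl group stays in place. The step drawn here, read from left to right, is a hydroboration of an alkyne by a free monomeric borane, boron and hydrogen adding to one side over four centres.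

Here the level is B3LYP-D3(BJ)/def2-SVP in the gas phase, energies are told in electronic energy and a barrier is measured from the complex of the two partners, save where something else is named. The bond orders are of Wiberg's kind, in the IAO basis.

The atoms to look at are C1 and B7, the pair that has to join. In the calculation, 25% into the stretch of the path in which the bonds change, the electronic energy at B3LYP-D3(BJ)/def2-SVP in the gas phase stands at 4.5 kcal/mol above the complex of the two partners; C1-B7 is 2.05 Å long (bond order 0.31), C2-H7 is 2.14 Å long (0.03), B7-H7 is 1.23 Å long (0.89).

Where does the transition state lie? The transition state comes at 45% of the stretch of the path in which the bonds change. The path runs in two stages through a single transition state, with no minimum between them.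

Is this transition state early or late? Early or late is judged here by the bond orders: on average the three forming and breaking bonds have come 29% of their way at the transition state (early under 40%, late over 60%), which makes it early; the place on the way, in per cent of the stretch, is a second measure.

How high is the barrier? The computed climb comes out as a barrier of 6.0 kcal/mol at B3LYP-D3(BJ)/def2-SVP in the gas phase, in electronic energy, above the complex of the two partners. Beside it stands a barrier of 6.8 kcal/mol at ωB97M-V/def2-TZVP//B3LYP-D3(BJ)/def2-SVP in the gas phase, in electronic energy, above the complex of the two partners.

How do the bonds stand against each other at the transition state? At the transition state, C1-B7 is further along than C2-H7, and at the transition state, B7-H7 is less advanced than C1-B7.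

Do the bonds change together or one after the other? Along the path C1-B7 changes before C2-H7. Bond by bond, C1-B7 is half changed at 45% of the stretch of the path in which the bonds change, C2-H7 is half changed at 61% of that stretch, and B7-H7 is half changed at 58% of that stretch.

The atom to look at next is H7, bonded to B7 on the left of the drawing and to C2 on the right. On the computed path, 97% into the stretch of the path in which the bonds change, the electronic energy at B3LYP-D3(BJ)/def2-SVP in the gas phase stands at 26.6 kcal/mol below the complex of the two partners; C1-B7 is 1.55 Å long (bond order 0.93), C2-H7 is 1.11 Å long (0.91), B7-H7 is 2.14 Å long (0.04). The point at 97% of that stretch is not the path's end: its energy stands 13.5 kcal/mol above the minimum at the product end of the path. The calculation gives a -40.1 kcal/mol reaction energy at B3LYP-D3(BJ)/def2-SVP in the gas phase, in electronic energy, between the minima at the two ends of the path.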